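`C[B:4](C)[CH2:1]/[CH:7]=[CH:8]\Cc1ccccc1`

The boron atom B4 carries two methyl groups and one carbon chain, attached through the methylene carbon C1. C1 is joined to C7, and C7 is double-bonded to C8, which bears a benzyl group and one hydrogen. The double bond therefore stands one carbon away from boron. The step as drawn is `C[B:4](C)[CH2:1]/[CH:7]=[CH:8]\Cc1ccccc1>>C[B:4](C)[C@H:8](Cc1ccccc1)[CH:7]=[CH2:1]`. As drawn, from left to right, this step is a 1,3-borotropic shift of an allylboron compound. Comparing the two sides, B4-C8 forms and B4-C1 breaks, so boron changes its carbon partner within the same three-carbon unit of C1, C7 and C8. C1-C7 rises to a double bond and C7-C8 drops to a single bond, which leaves C1 as a methylene end. No hydrogen moves: C1 holds two hydrogens on both sides, and C7 and C8 hold one each. Both methyl groups stay on B4, and the benzyl group stays on C8, so the two sides are isomers, with one molecule on each side. On the right, C8 is a stereocentre that carries boron, the benzyl group, hydrogen and C7. The structures leave three matters open: where on the path the transition state lies, how the two boron-carbon bonds stand there, and how high it lies.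

Barriers are counted from the minimum at the reactant end of the path; unless something else is named they are given in electronic energy, in the gas phase, at B3LYP-D3(BJ)/def2-SVP. The bond orders are of Wiberg's kind, in the IAO basis. The path runs in one stage. The atoms to look at are B4 and its two carbon partners, C1 and C8: 2% into the stretch of the path in which the bonds change, the electronic energy at B3LYP-D3(BJ)/def2-SVP in the gas phase stands at 5.8 kcal/mol above the minimum at the reactant end of the path; B4-C8 is 2.71 Å long (bond order 0.12), B4-C1 is 1.59 Å long (0.94). Where does the transition state lie? The transition state comes at 57% of the stretch of the path in which the bonds change, and judged by how far the bond changes have come, the transition state is central. What do B4-C8 and B4-C1 look like at that saddle point? 57% into the stretch of the path in which the bonds change, the electronic energy at B3LYP-D3(BJ)/def2-SVP in the gas phase stands at 16.9 kcal/mol above the minimum at the reactant end of the path; B4-C8 is 1.83 Å long (bond order 0.58), B4-C1 is 1.84 Å long (0.58). How high does the saddle point lie? The calculation gives a 16.9 kcal/mol barrier in electronic energy above the minimum at the reactant end of the path at B3LYP-D3(BJ)/def2-SVP in the gas phase. Next to it stands a 14.4 kcal/mol barrier in electronic energy above the minimum at the reactant end of the path at ωB97M-V/def2-TZVP//B3LYP-D3(BJ)/def2-SVP in the gas phase. Past the saddle point, the atoms to look at are once again B4, C1 and C8: 76% into the stretch of the path in which the bonds change, the electronic energy at B3LYP-D3(BJ)/def2-SVP in the gas phase stands at 14.1 kcal/mol above the minimum at the reactant end of the path; B4-C8 is 1.66 Å long (bond order 0.80), B4-C1 is 2.18 Å long (0.32). The point at 76% of that stretch is not the path's end: its energy stands 11.1 kcal/mol above the minimum at the product end of the path. The step as a whole has a 3.0 kcal/mol reaction energy in electronic energy between the minima at the two ends of the path at B3LYP-D3(BJ)/def2-SVP in the gas phase.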